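Let us put on the board what the forecaster could see: the two drawn structures, `O[c:8]1[cH:6][o:3][cH:9][n:1]1` and `O[C@@H]1[C-]=[O+]C=N1`, the list of bonds that change, and the question. It could see no energy, no length and no geometry of the saddle point.

We read the drawing ourselves. The ring has five atoms. C8 bears the hydroxy group and sits between N1 and C6. C6 bears H6 and is joined to O3. In this step C6-H6 breaks and C8-H6 forms. H6, C6 and C8 make a ring of three atoms at the transition state. In the product C8 carries four substituents, C6 is drawn with a negative formal charge and O3 with a positive one.

Now the forecaster's reasoning. The forecaster argued that the product would be a carbene-like species that gives up the cyclic stabilisation of the starting ring. It expected the step to cost a great deal of energy on that account. The forecaster thought that O3 would support the divalent C6, and it held that this help should offset only part of the cost. The forecaster reasoned that the reverse shift of a hydrogen onto a divalent carbon should be easy, so the forward barrier should lie only a little above the reaction energy. From so costly a step the forecaster inferred that the transition state would be late. It pictured H6 closer to C8 than to C6, with C6-H6 expected to be clearly stretched and C8-H6 expected to be close to its final length.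

We turn to the calculation, geometry to begin with. For the saddle point the calculation gives 1.22 Å for C8-H6 and 1.53 Å for C6-H6 at the transition state. For reference, it gives C6-H6 measuring 1.08 Å at the reactant end of the path and C8-H6 measuring 1.12 Å at the product end of the path. The saddle point has a single imaginary frequency of 711i cm-1, and of the stretching of the two forming and breaking bonds in the imaginary mode, C6-H6 makes up 83%.

How far have the two bonds changed there? A word on definitions: the charges are IAO charges and the bond orders are of Wiberg's kind, in the IAO basis, at B3LYP-D3(BJ)/def2-SVP. The calculation gives a C8-H6 bond order of 0.60 at the transition state and a C6-H6 bond order of 0.28. On progress, the two forming and breaking bonds have made 71% of their change in bond order on average. As for the pair, at the transition state, C6-H6 and C8-H6 are about equally far along. The ring responds too, with a C8-C6 bond order of 1.15 at the transition state and a C6-O3 bond order of 1.17. Along the whole way, the path runs in one stage.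

Now we need energies, and a convention for them: barriers are counted from the minimum at the reactant end of the path; unless something else is named they are given in electronic energy, in the gas phase, at ωB97M-V/def2-TZVP//B3LYP-D3(BJ)/def2-SVP. The calculation gives a 68.9 kcal/mol barrier in electronic energy above the minimum at the reactant end of the path at ωB97M-V/def2-TZVP//B3LYP-D3(BJ)/def2-SVP in the gas phase. For the step as a whole it gives a reaction energy of 63.3 kcal/mol in electronic energy between the minima at the two ends of the path at ωB97M-V/def2-TZVP//B3LYP-D3(BJ)/def2-SVP in the gas phase.

We go through the guesses one by one. On the height of the climb, the blind forecast of 70.0 kcal/mol for the barrier in electronic energy above the minimum at the reactant end of the path at ωB97M-V/def2-TZVP//B3LYP-D3(BJ)/def2-SVP in the gas phase came out 1.1 kcal/mol too high, which counts as a hit. On where the saddle point sits, the blind forecast that the transition state would be late holds: this is a late transition state. On the forming bond, the blind forecast of 1.27 Å for C8-H6 at the transition state came out 0.05 Å too long, which counts as a hit. On the breaking bond, the forecast of 1.42 Å for C6-H6 came out 0.11 Å too short, which counts as a hit.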